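Which bonds have to be made and broken in `CNC(=O)[C:4](/[CH:5]=[CH:2]/CCC[CH:3]=[CH2:9])=[CH2:7]>>CNC(=O)[C:4]1=[CH:5][C@@H:2]2CCC[C@H:3]2[CH2:9][CH2:7]1`, and what do the two structures hold at the reacting atoms?

Two bonds have to be made, C2-C3 and C7-C9, and the drawing shows none broken outright. As drawn, from left to right, this step is an intramolecular Diels-Alder reaction. The reactant is a single open chain. At one end stands C9, a methylene end, double-bonded to C3, and C3 carries one hydrogen. Three methylene groups link C3 to C2. C2 carries one hydrogen and is double-bonded to C5, which also carries one hydrogen. C5 is joined to C4, and C4 holds the methylamide group and a double bond to C7, the other methylene end. The product is a bicycle: a six-membered ring of C2, C3, C9, C7, C4 and C5, fused at C2-C3 to a five-membered ring closed by the three methylene groups. In the product, C2-C5 drops to a single bond, as do C4-C7 and C3-C9, and C5-C4 rises to a double bond.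

Both levels are run on one set of geometries, from B3LYP-D3(BJ)/def2-SVP; a reaction energy is the difference between the reactant and the product, each at its lowest located minimum; electronic energies in the gas phase are used throughout. This step's reaction energy reads -34.5 kcal/mol at M06-2X/def2-TZVP and -37.6 kcal/mol at ωB97M-V/def2-TZVP, a shift of -3.1 kcal/mol. Among the 360 steps counted for this class, shifts run from -4.0 kcal/mol to -2.5 kcal/mol in eight cases of ten, with a median of -3.2 kcal/mol; this step is among those counted and lies inside that span. On a further step of the class, the estimate of the reaction energy at ωB97M-V/def2-TZVP is the value at M06-2X/def2-TZVP less 3.2 kcal/mol, allowing 0.8 kcal/mol, as far as that span reaches from the median; such a margin covers the move from one level to the other and says nothing of the error left at the second. On this step: -34.5 kcal/mol less 3.2 kcal/mol gives -37.7 kcal/mol, against -37.6 kcal/mol at ωB97M-V/def2-TZVP, 0.1 kcal/mol away, inside the margin.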